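Notes to self on the amino shift in `C=C[C:8]1([NH2:7])[CH2:2][C:4]1(N)O`. The forecaster could see the two drawn structures, the list of bonds that change, the method and the medium. It had no energy, no length and no bond order from the calculation.

What the drawing says. The reactant is a cyclopropane made of C8, C2 and C4. C8 carries a vinyl group and the amino group N7. C4 carries another amino group and a hydroxyl group. C2 is a methylene. In the product `C=C[C:8](=[CH2:2])[C:4](N)([NH2:7])O` the ring is gone. C4-C2 breaks, C8-N7 breaks, C4-N7 forms, and C8-C2 rises to a double bond. N7 ends up on C4, which then holds two amino groups and the hydroxyl group, and the new double bond sits next to the vinyl group. With labels the whole thing is `C=C[C:8]1([NH2:7])[CH2:2][C:4]1(N)O>>C=C[C:8](=[CH2:2])[C:4](N)(O)[NH2:7]`. The reacting atoms form a ring of four atoms at the saddle point.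

Now the forecast, kept short. The forecaster reasoned that the two heteroatom groups on C4 could support positive character there as the ring bond stretches. It thought that C2 would take the negative end, and that this would be passed on into the carbon-nitrogen bond at C8. The vinyl group was expected to help by conjugating with the developing double bond. The forecaster judged that moving a nitrogen across an opening three-membered ring would be geometrically demanding, and that the barrier should reflect this. For the geometry it pictured a fairly symmetric bridging nitrogen. The new bond to C4 was expected to be somewhat longer than the breaking bond to C8, because the forecaster thought that the stabilised C4 would let the new bond wait. On position, the forecaster argued that the energy release would pull the transition state toward the reactant side, and that the needed travel of the nitrogen would push it the other way. It guessed the middle.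

On to the computed geometry, starting with the nitrogen. At the start of the path the optimised structure has C8-N7 at 1.45 Å at the reactant end of the path. At the saddle point the same contact appears as C8-N7 at 1.80 Å at the transition state. The forecast of 1.95 Å for C8-N7 is 0.15 Å longer than the calculated value and counts as a hit. The other side of the bridge is the new bond, and the calculation finds C4-N7 at 2.35 Å. For this distance, the forecast of 2.10 Å for C4-N7 is 0.25 Å shorter than the calculated value. The nitrogen bridge is thus less symmetric than the forecaster pictured. For reference, the finished bond has C4-N7 at 1.45 Å at the product end of the path. The ring bond goes from C4-C2 at 1.50 Å at the reactant end of the path to C4-C2 at 2.39 Å at the transition state.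

How far has each bond come? A definition is needed here: by bond order is meant the Wiberg bond order in the IAO basis, by charge the IAO charge, at B3LYP-D3(BJ)/def2-SVP. For the ring bond, C4-C2 stands at 92% of its change in bond order at the transition state. For the two bonds to nitrogen, C8-N7 stands at 51% of its change in bond order, and C4-N7 stands at 14% of its change in bond order. The double bond in the making shows a C8-C2 bond order of 1.34. As for sequence, along the path C4-C2 changes before C4-N7, and along the path C4-C2 changes before C8-N7. The path runs in one stage. The spread among the bonds is captured by a synchronicity of 0.62 at the transition state. On average the three forming and breaking bonds stand at 53% of their change in bond order at the transition state. Regarding where the saddle point sits, the blind forecast that the transition state would be central holds: this is a central transition state.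

Charges, each atom beside its own starting value. The carbon with the two heteroatom groups goes from C4 with a charge of 0.28 e at the reactant end of the path to C4 with a charge of 0.44 e at the transition state. The methylene carbon goes from C2 with a charge of -0.30 e at the reactant end of the path to C2 with a charge of -0.57 e at the transition state. The migrating nitrogen goes from N7 with a charge of -0.54 e at the reactant end of the path to N7 with a charge of -0.68 e at the transition state.

Energies come at the end of these notes. Convention: what follows is electronic energy at M06-2X/def2-TZVP on geometries from B3LYP-D3(BJ)/def2-SVP in the gas phase wherever nothing else is named, with each barrier counted from the minimum at the reactant end of the path. From one end of the path to the other the calculation gives a reaction energy in electronic energy between the minima at the two ends of the path at M06-2X/def2-TZVP//B3LYP-D3(BJ)/def2-SVP in the gas phase that comes to -13.8 kcal/mol. The climb to the four-membered saddle point is a barrier in electronic energy above the minimum at the reactant end of the path at M06-2X/def2-TZVP//B3LYP-D3(BJ)/def2-SVP in the gas phase that comes to 70.1 kcal/mol. The blind forecast of 42.0 kcal/mol for the barrier in electronic energy above the minimum at the reactant end of the path at M06-2X/def2-TZVP//B3LYP-D3(BJ)/def2-SVP in the gas phase lies 28.1 kcal/mol under the calculated value.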